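Notes to self, the aryl cyclobutene pair. Start with the drawings: `N#Cc1cccc([C:7]2=[CH:3][CH2:5][CH2:8]2)c1` and `COc1ccccc1[C:7]1=[CH:3][CH2:5][CH2:8]1` each have a four-membered carbon ring with one double bond and an aryl group on one alkene carbon. In the labels, the aryl group sits on C7, C7 is double-bonded to C3, and C5 and C8 are the two ring methylene carbons. The reaction, written out for the first member, is `N#Cc1cccc([C:7]2=[CH:3][CH2:5][CH2:8]2)c1>>N#Cc1cccc([C:7]([CH:3]=[CH2:5])=[CH2:8])c1`. C5-C8 breaks and the ring opens to a diene. C5-C3 rises to a double bond, C7-C8 rises to a double bond, and C3-C7 drops to a single bond.

The one change is the aryl group: 3-cyanophenyl in one member, 2-methoxyphenyl in the other. That group stands on C7, and C7 is bonded to C8, one end of the breaking bond. The group is therefore next to the breaking bond and on neither of its atoms.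

The forecaster reasoned that the group on C7 could act only indirectly on the ring opening. It expected the substituent effect at this alkene carbon to be weak. The forecaster thought the methoxy group would give C7 slight help. It expected that help to be diluted because the ortho position should push the aryl ring partly out of plane. The meta cyano group should leave the barrier almost untouched, and the forecaster judged that the two groups would largely cancel. The forecaster concluded that the two barriers would be the same, with a small gap.

What follows is electronic energy at ωB97M-V/def2-TZVP on geometries from B3LYP-D3(BJ)/def2-SVP in the gas phase wherever nothing else is named, with each barrier counted from the reactant at its lowest located minimum. The blind forecast that the two barriers would come out about the same does not hold: the barrier in electronic energy above the reactant at its lowest located minimum at ωB97M-V/def2-TZVP//B3LYP-D3(BJ)/def2-SVP in the gas phase for the 3-cyanophenyl member, 37.1 kcal/mol, is lower than that for the 2-methoxyphenyl member, 38.7 kcal/mol. As for the spacing of the two barriers, the blind forecast of 0.5 kcal/mol for the gap between the two barriers in electronic energy above the reactant at its lowest located minimum at ωB97M-V/def2-TZVP//B3LYP-D3(BJ)/def2-SVP in the gas phase came out 1.1 kcal/mol too small. Set side by side, the barrier in electronic energy above the reactant at its lowest located minimum at ωB97M-V/def2-TZVP//B3LYP-D3(BJ)/def2-SVP in the gas phase of the 2-methoxyphenyl member lies 1.6 kcal/mol above that of the 3-cyanophenyl member.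

Now the two transition states. By bond order is meant the Wiberg bond order in the IAO basis, by charge the IAO charge, at B3LYP-D3(BJ)/def2-SVP. Start with C5-C8, the bond that breaks, and the two ring carbons at its ends: the two members are about the same in the C5-C8 distance, the charge on C5 and the charge on C8, all at the transition state. Then the place of the saddle point on the path: the transition state is central in both members. For where the step ends, the reaction energy in electronic energy between the separate, relaxed molecules of the two sides at ωB97M-V/def2-TZVP//B3LYP-D3(BJ)/def2-SVP in the gas phase for the 3-cyanophenyl member, -4.8 kcal/mol, and that for the 2-methoxyphenyl member, -3.8 kcal/mol, are about the same. A second pair of barriers, for comparison with the first: the barrier in electronic energy above the reactant at its lowest located minimum at B3LYP-D3(BJ)/def2-SVP in the gas phase for the 3-cyanophenyl member, 35.4 kcal/mol, is lower than that for the 2-methoxyphenyl member, 36.8 kcal/mol.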